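As drawn, `C[C:7]#[N+:2][O-:5]` carries a methyl group on C7, which is triply bonded to the positively charged N2, and N2 bears the negatively charged O5. Its partner `CC(=O)O[C:8]1=[CH:9]CCC1` is a five-membered carbocycle whose ring double bond joins C8 and C9. C8 holds the acetoxy group through oxygen, while C9 holds a hydrogen. In the product `CC(=O)O[C@@:8]12CCC[C@@H:9]1[O:5][N:2]=[C:7]2C` the C7-C8 bond forms and the O5-C9 bond forms, C7-N2 drops to a double bond, C8-C9 drops to a single bond, and a second five-membered ring is fused to the carbocycle along that bond. The reacting atoms form a ring of five atoms at the transition state.

How high is the barrier of this step, and what does that phrase denote when one saddle point can be quoted in several ways? A convention comes before any value: unless something else is named, an energy here is an electronic energy at ωB97M-V/def2-TZVP on geometries from B3LYP-D3(BJ)/def2-SVP in the gas phase, and a barrier is counted from the separated molecules. Within that convention the cycloaddition has a barrier in electronic energy above the separated molecules at ωB97M-V/def2-TZVP//B3LYP-D3(BJ)/def2-SVP in the gas phase that comes to 14.8 kcal/mol.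

What becomes of this value as the kind of energy is changed? Zero-point energy is the vibrational energy that a molecule keeps even in its lowest vibrational state. With that term included, the saddle point shows a barrier in electronic energy with zero-point energy above the separated molecules at ωB97M-V/def2-TZVP//B3LYP-D3(BJ)/def2-SVP in the gas phase that comes to 15.5 kcal/mol. The thermal step beyond it leads to a barrier in enthalpy above the separated molecules at ωB97M-V/def2-TZVP//B3LYP-D3(BJ)/def2-SVP in the gas phase that comes to 14.8 kcal/mol. For the following step on the ladder the computed result is a barrier in free energy (harmonic, 1 atm) above the separated molecules at ωB97M-V/def2-TZVP//B3LYP-D3(BJ)/def2-SVP in the gas phase that comes to 27.8 kcal/mol. At the level of the geometries, going from electronic energy to free energy (harmonic, 1 atm) at B3LYP-D3(BJ)/def2-SVP in the gas phase raises the barrier, counted from the separated molecules, by 13.0 kcal/mol. An alternative handling of the soft vibrations yields a barrier in free energy (low modes after Grimme, 1 atm) above the separated molecules at ωB97M-V/def2-TZVP//B3LYP-D3(BJ)/def2-SVP in the gas phase that comes to 28.0 kcal/mol. With the other standard state, the same treatment of the soft vibrations leads to a barrier in free energy (low modes after Grimme, 1 M) above the separated molecules at ωB97M-V/def2-TZVP//B3LYP-D3(BJ)/def2-SVP in the gas phase that comes to 26.1 kcal/mol.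

From where is the count taken, and which other starting point do two reacting molecules offer? For this second starting point the calculation finds a barrier in electronic energy above the complex of the two partners at ωB97M-V/def2-TZVP//B3LYP-D3(BJ)/def2-SVP in the gas phase that comes to 19.6 kcal/mol. The corresponding thermal quantity is a barrier in free energy (harmonic, 1 atm) above the complex of the two partners at ωB97M-V/def2-TZVP//B3LYP-D3(BJ)/def2-SVP in the gas phase that comes to 23.1 kcal/mol. How far apart do the two zeros lie at the level used for the geometries? There, counted from the complex of the two partners the barrier in electronic energy at B3LYP-D3(BJ)/def2-SVP in the gas phase is 6.7 kcal/mol higher than counted from the separated molecules. The depth of the complex is no sharp number here: in a double-zeta basis close partners borrow each other's basis functions, and that lowers both the complex and the transition state by a few kcal/mol against the separated molecules.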